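In `C1NN=[N:5][CH2:2][CH2:4]1>>C(NN=[N+:5]=[CH-:2])[CH3:4]`, the methylene carbon C2 sits between the doubly bonded nitrogen N5 and a second methylene carbon, C4. The steps classed with this one are steps that start from one molecule, taken from two public data sets and computed anew; they share one pattern of bonds with it: a carbon-hydrogen bond forms, a carbon-carbon bond breaks, a carbon-hydrogen bond breaks and a carbon-nitrogen single bond becomes a double bond. In the steps of one class the same bonds change and the same ones share an atom; the members have at most 10 non-hydrogen atoms. The reactant is a six-membered ring with three carbons in a row and three nitrogens in a row. The nitrogen chain runs from N5 through a middle nitrogen, to which N5 is doubly bonded, to a nitrogen that bears one hydrogen. This nitrogen is joined to an unlabelled methylene carbon, which closes the ring to C4. H2 is one of the two hydrogens on C2. In the step, C2-H2 breaks and C4-H2 forms, which carries H2 over to C4. C2-C4 breaks in the same step and opens the ring. C2-N5 rises to a double bond. The product is an open chain with two new ends: C4 is now a methyl group, part of an ethyl group on the nitrogen that bears hydrogen, and C2 bears one hydrogen and a formal negative charge, double-bonded to N5, which bears a formal positive charge. Barriers from the minimum at the reactant end of the path, in electronic energy, in the gas phase, on geometries optimised at B3LYP-D3(BJ)/def2-SVP. The barrier of this step: 75.4 kcal/mol at B3LYP-D3(BJ)/def2-SVP; 81.7 kcal/mol at ωB97M-V/def2-TZVP; the move, +6.3 kcal/mol. Among the 94 steps of its class computed alike the median move is +5.3 kcal/mol; between +0.8 kcal/mol and +9.3 kcal/mol lie eight of ten: this step lies inside that span. For a next step of this class computed alike, add the class's median to its barrier at B3LYP-D3(BJ)/def2-SVP and allow 4.5 kcal/mol either way for the barrier at ωB97M-V/def2-TZVP: the sum lay that near in eight of ten or more of the steps counted. Taken as it is, this step's barrier at B3LYP-D3(BJ)/def2-SVP misses the one at ωB97M-V/def2-TZVP by 6.3 kcal/mol; with the median added the sum reads 80.7 kcal/mol and misses by 1.0 kcal/mol: within the allowance. This step belongs to the 94 steps counted.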